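`CS[C:5](=[S:1])[O:3][c:8]1ccccc1C(=O)N(C)C>>CS[C:5]([S:1][c:8]1ccccc1C(=O)N(C)C)=[O:3]`

`CS[C:5](=[S:1])[O:3][c:8]1ccccc1-c1ccc(Br)cc1>>CS[C:5]([S:1][c:8]1ccccc1-c1ccc(Br)cc1)=[O:3]`

The pair shown is made of two reactions of a single class: each time, from left to right as drawn, a 1,3 shift of an aryl group from oxygen to sulfur in O-aryl thiono compounds.

The single change between the two reactions is one substituent on the benzene ring: the dimethylcarbamoyl member carries a dimethylcarbamoyl group where the 4-bromophenyl member carries a 4-bromophenyl group. The left-hand side of each reaction is one molecule, in which the ring carbon C8 is bonded to the oxygen O3. O3 is singly bonded to the carbon C5, and C5 bears a methylsulfanyl group and a double bond to the sulfur S1. The right-hand side is again one molecule, an isomer of the left-hand one, in which S1 is the atom bonded to C8. In both reactions, C8-S1 forms and C8-O3 breaks. O3-C5 rises to a double bond, and C5-S1 drops to a single bond. The changed group stands on the ring carbon next to C8, on the left-hand and the right-hand side alike. It is bonded directly to none of the atoms C8, O3, C5 and S1. In the dimethylcarbamoyl member, that neighbouring ring carbon is bonded to a carbonyl carbon, which also bears a nitrogen with two methyl groups. In the 4-bromophenyl member, the same ring carbon is bonded to a second benzene ring, with bromine on the ring carbon opposite that link.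

In the solvent model no structure is relaxed again: reactants and products stand as optimised in the gas phase; two reaction energies within 1.0 kcal/mol of each other are too close to call; otherwise the more negative one is named as the lower; the reaction energies compared are electronic ones, from the single level B3LYP-D3(BJ)/def2-SVP; both reaction energies are defined alike: the difference between the reactant and the product, each at its lowest located minimum, with the left-hand side subtracted.

In the gas phase the dimethylcarbamoyl member shows a reaction energy of -10.0 kcal/mol, the 4-bromophenyl member one of -12.8 kcal/mol: the 4-bromophenyl member is lower in reaction energy by 2.8 kcal/mol.

The dimethylcarbamoyl member has a reaction energy of -10.0 kcal/mol in a conductor-like polarizable continuum model of toluene, the 4-bromophenyl member one of -12.3 kcal/mol; the two differ by 2.3 kcal/mol, with the 4-bromophenyl member the lower.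

Subtracting the dimethylcarbamoyl member's reaction energy from the 4-bromophenyl member's gives the energy of a formal exchange: the 4-bromophenyl member's reaction forwards, the dimethylcarbamoyl member's backwards.

The step from the gas phase to the conductor-like model of toluene changes the reaction energy of the dimethylcarbamoyl member by 0.0 kcal/mol and that of the 4-bromophenyl member by +0.5 kcal/mol; with its sign, the difference is -2.8 kcal/mol before and -2.3 kcal/mol after the change, 0.5 kcal/mol apart.

Within the class (160 counted pairs from 145 reactions), a reaction energy shifts by 0.3 kcal/mol in the median, a difference by 0.1 kcal/mol (sizes only); eight in ten differences change by 0.3 kcal/mol at most; a lower member can be named in the gas phase in 60 pairs: in the conductor-like model of toluene the same member is lower in 53, the other in none, and the call is too close in 7; this pair is one of the pairs counted for the class.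

For one more pair from the class, carry the difference in the gas phase over unchanged; eight times out of ten the difference in the conductor-like model of toluene lies within 0.3 kcal/mol of that; in 53 of the 60 ranked pairs the lower member stays the same; one reaction energy alone shifts by 0.3 kcal/mol in the median, at least double the 0.1 kcal/mol of a difference; whether the continuum model is right in itself, these counts do not say.

Carried over unchanged, this pair's difference would be off by 0.5 kcal/mol, outside the 0.3 kcal/mol allowed; and the 4-bromophenyl member keeps the lower reaction energy from the gas phase to the conductor-like model of toluene.

How often such an estimate holds was counted on some computed cases of the class; for further cases it may hold less often.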